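`COC(OC)[N+:6]([BH3-:5])=[CH2:8]`

H5-C8 has to be made and B5-H5 has to be broken in `COC(OC)[N+:6]([BH3-:5])=[CH2:8]>>COC(OC)[N:6]([BH2:5])[CH3:8]`. As drawn, from left to right, this step is a hydride shift from boron to carbon in the Lewis adduct of a borane and an imine. The step starts from the Lewis adduct of the borane and the imine, and the B-N bond stays; the saddle point and the path are computed here for that adduct alone, in the gas phase.

Trust nothing that cannot be read off the drawing, so read it atom by atom. On the left B5 carries H5 and two other hydrogens, and it bears a formal negative charge. N6 bears a formal positive charge and holds three neighbours: B5, C8 and the carbon that carries the two methoxy groups. C8 is a methylene end, double-bonded to N6. On the right the former H5 is bonded to C8, which now carries three hydrogens, B5 carries two, and the formal charges are gone. C8-N6 drops to a single bond. B5-N6 is drawn single on both sides. That carbon and its two methoxy groups are drawn alike on both sides.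

What a shift of H5 from B5 to C8 costs, and where along the way the top stands, is for the calculation to say. Its terms need fixing: unless something else is named, an energy here is an electronic energy at B3LYP-D3(BJ)/def2-SVP in the gas phase and a barrier is counted from the minimum at the reactant end of the path. For the bonds, by bond order is meant the Wiberg bond order in the IAO basis, by charge the IAO charge.

Where does the transition state lie? 14% of the stretch of the path in which the bonds change lies before the transition state. And by the bond orders of H5-C8 and B5-H5, where does it lie? The two forming and breaking bonds have made 11% of their change in bond order at the transition state, on average: by that measure (under 40% early, over 60% late) it is early; where it lies on the way, in per cent of the stretch, is another measure.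

What does reaching that saddle point cost, starting from the adduct drawn on the left? The calculation gives a 27.0 kcal/mol barrier in electronic energy above the minimum at the reactant end of the path at B3LYP-D3(BJ)/def2-SVP in the gas phase, and beside it stands a 25.3 kcal/mol barrier in electronic energy above the minimum at the reactant end of the path at ωB97M-V/def2-TZVP//B3LYP-D3(BJ)/def2-SVP in the gas phase.

That is the height; a sceptic wants the atoms as well. Take H5 and ask: how far does it stand from C8, and what bond order does B5-H5 have? At 14% of the stretch of the path in which the bonds change, the electronic energy at B3LYP-D3(BJ)/def2-SVP in the gas phase is 27.0 kcal/mol above the minimum at the reactant end of the path, with H5-C8 at 2.04 Å (bond order 0.08), B5-H5 at 1.26 Å (0.83).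

And where do H5-C8 and B5-H5 stand at the next point to check? At 48% of that stretch the energy is 17.0 kcal/mol, with H5-C8 at 1.40 Å (bond order 0.46), B5-H5 at 1.39 Å (0.42).

The point at 48% of that stretch is not the path's end: its energy stands 46.9 kcal/mol above the minimum at the product end of the path. The step comes out with a reaction energy of -29.9 kcal/mol in electronic energy between the minima at the two ends of the path at B3LYP-D3(BJ)/def2-SVP in the gas phase.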